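`CS[C:2](=[S:9])[O:6][CH2:3]/[CH:4]=[CH:5]/O[Si](C)(C)C`

The ring in which the bonds change holds six atoms: S9, C2, O6, C3, C4 and C5. The reaction as drawn is `CS[C:2](=[S:9])[O:6][CH2:3]/[CH:4]=[CH:5]/O[Si](C)(C)C>>CS[C:2]([S:9][C@H:5](O[Si](C)(C)C)[CH:4]=[CH2:3])=[O:6]`.

In the reactant, C2 carries the methylthio group, a double bond to S9 and a single bond to O6. O6 is joined to the methylene carbon C3, C3 is joined to C4, and C4 is double-bonded to C5, which bears the trimethylsilyloxy group. In the product, S9 is bonded to C5 and O6 has parted from C3. S9-C5 forms and O6-C3 breaks. C2-O6 rises to a double bond, and S9-C2 drops to a single bond. C3-C4 rises to a double bond, and C4-C5 drops to a single bond.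

The step drawn here, read from left to right, is a [3,3] rearrangement of an O-allylic thiono compound to the S-allylic thiolo compound, drawn as one step.

At the saddle point, these six atoms lie in a boat.

How high is the barrier of this step, and what becomes of that number when the kind of energy, the level or the medium changes? A convention comes in here: unless something else is named, barriers are counted from the reactant at its lowest located minimum and given in electronic energy, in the gas phase, at ωB97M-V/def2-TZVP//B3LYP-D3(BJ)/def2-SVP. In the calculation, the climb to the saddle point comes out as a 23.6 kcal/mol barrier at ωB97M-V/def2-TZVP//B3LYP-D3(BJ)/def2-SVP in the gas phase, in electronic energy, above the reactant at its lowest located minimum.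

What happens when other kinds of energy take the place of the bare electronic energy? Zero-point energy gives the step a 21.9 kcal/mol barrier at ωB97M-V/def2-TZVP//B3LYP-D3(BJ)/def2-SVP in the gas phase, in electronic energy with zero-point energy, above the reactant at its lowest located minimum. Next comes a 21.9 kcal/mol barrier at ωB97M-V/def2-TZVP//B3LYP-D3(BJ)/def2-SVP in the gas phase, in enthalpy, above the reactant at its lowest located minimum. Free energy brings a 22.6 kcal/mol barrier at ωB97M-V/def2-TZVP//B3LYP-D3(BJ)/def2-SVP in the gas phase, in free energy (harmonic, 1 atm), above the reactant at its lowest located minimum. A separate treatment of the low modes gives a 22.1 kcal/mol barrier at ωB97M-V/def2-TZVP//B3LYP-D3(BJ)/def2-SVP in the gas phase, in free energy (low modes after Grimme, 1 atm), above the reactant at its lowest located minimum.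

A free energy carries a further choice. The standard state of a free energy for a dissolved species is the reference concentration at which that species is taken to stand. The new standard state gives the step a 22.6 kcal/mol barrier at ωB97M-V/def2-TZVP//B3LYP-D3(BJ)/def2-SVP in the gas phase, in free energy (harmonic, 1 M), above the reactant at its lowest located minimum. With the low modes treated as before, the step has a 22.1 kcal/mol barrier at ωB97M-V/def2-TZVP//B3LYP-D3(BJ)/def2-SVP in the gas phase, in free energy (low modes after Grimme, 1 M), above the reactant at its lowest located minimum.

What do other levels of theory make of the same structures? Keeping the structures of the saddle point and of the minima on both sides as B3LYP-D3(BJ)/def2-SVP gave them, the barrier in electronic energy above the reactant at its lowest located minimum in the gas phase is 17.5 kcal/mol at B3LYP-D3(BJ)/def2-SVP, 26.4 kcal/mol at M06-2X/6-31G(d), 20.9 kcal/mol at ωB97X-D/6-311+G(d,p) and 23.6 kcal/mol at ωB97M-V/def2-TZVP.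

How far do two of these stand from the level that supplied the geometries? Set against B3LYP-D3(BJ)/def2-SVP, M06-2X/6-31G(d)//B3LYP-D3(BJ)/def2-SVP raises the barrier, counted from the reactant at its lowest located minimum, by 8.9 kcal/mol; both barriers are in electronic energy in the gas phase. Set against B3LYP-D3(BJ)/def2-SVP, ωB97X-D/6-311+G(d,p)//B3LYP-D3(BJ)/def2-SVP raises the barrier, counted from the reactant at its lowest located minimum, by 3.4 kcal/mol; both barriers are in electronic energy in the gas phase.

What does a surrounding continuum do to the barrier? The calculation treats two media, each with two models. Going from the gas phase to a conductor-like polarizable continuum model of toluene at B3LYP-D3(BJ)/def2-SVP, in electronic energy, lowers the barrier, counted from the reactant at its lowest located minimum, by 2.2 kcal/mol. Going from the gas phase to the SMD (solvation model based on density) continuum model of toluene at B3LYP-D3(BJ)/def2-SVP, in electronic energy, lowers the barrier, counted from the reactant at its lowest located minimum, by 1.5 kcal/mol. The second medium comes next. Going from the gas phase to a conductor-like polarizable continuum model of acetonitrile at B3LYP-D3(BJ)/def2-SVP, in electronic energy, lowers the barrier, counted from the reactant at its lowest located minimum, by 4.1 kcal/mol. Going from the gas phase to the SMD (solvation model based on density) continuum model of acetonitrile at B3LYP-D3(BJ)/def2-SVP, in electronic energy, lowers the barrier, counted from the reactant at its lowest located minimum, by 3.5 kcal/mol.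

Where does the step lead? The path shows a -3.0 kcal/mol reaction energy at B3LYP-D3(BJ)/def2-SVP in the gas phase, in electronic energy, between the minima at the two ends of the path. The step has a -5.0 kcal/mol reaction energy at ωB97M-V/def2-TZVP//B3LYP-D3(BJ)/def2-SVP in the gas phase, in electronic energy, between the minima at the two ends of the path.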